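I write the step down before anything else: `CC(C)C[C:6](C)(C)[C:9](=O)[N-:1][Br:7]>>CC(C)C[C:6](C)(C)[N:1]=[C:9]=O.[Br-:7]`. I read the groups around the reacting atoms. N1 carries the negative charge and holds Br7. N1 is also bonded to the carbonyl carbon C9, which keeps its oxygen. Next to C9 stands C6, which bears two methyl groups and a branched alkyl chain. Now I list the changes. C6-N1 forms. C6-C9 breaks. N1-Br7 breaks. C9-N1 rises to a double bond. Br7 leaves as an ion.

As drawn, from left to right, this step is a Hofmann rearrangement of an N-haloamide anion to an isocyanate and a halide ion.

How high is the pass? And which number do I call the barrier? I need a convention before I answer. I take this one: unless something else is named, barriers are counted from the reactant at its lowest located minimum and given in electronic energy, in a conductor-like polarizable continuum model of water, at ωB97M-V/def2-TZVP//B3LYP-D3(BJ)/ma-def2-SVP (with p functions on hydrogen); the geometries were optimised in that medium too.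

I start from the bare electronic energy, where the calculation gives a barrier that comes to 19.0 kcal/mol in electronic energy above the reactant at its lowest located minimum at ωB97M-V/def2-TZVP//B3LYP-D3(BJ)/ma-def2-SVP (with p functions on hydrogen) in a conductor-like polarizable continuum model of water. Now I bring in the vibrations at rest, and I write down a barrier that comes to 17.4 kcal/mol in electronic energy with zero-point energy above the reactant at its lowest located minimum at ωB97M-V/def2-TZVP//B3LYP-D3(BJ)/ma-def2-SVP (with p functions on hydrogen) in a conductor-like polarizable continuum model of water. The enthalpy of activation is the heat content of the saddle point, per mole, minus the heat content of the reactant. For this kind of energy I note a barrier that comes to 17.8 kcal/mol in enthalpy above the reactant at its lowest located minimum at ωB97M-V/def2-TZVP//B3LYP-D3(BJ)/ma-def2-SVP (with p functions on hydrogen) in a conductor-like polarizable continuum model of water. I move on to free energy and take a barrier that comes to 16.2 kcal/mol in free energy (harmonic, 1 atm) above the reactant at its lowest located minimum at ωB97M-V/def2-TZVP//B3LYP-D3(BJ)/ma-def2-SVP (with p functions on hydrogen) in a conductor-like polarizable continuum model of water. Then I change the treatment of the low modes, which brings me to a barrier that comes to 16.7 kcal/mol in free energy (low modes after Grimme, 1 atm) above the reactant at its lowest located minimum at ωB97M-V/def2-TZVP//B3LYP-D3(BJ)/ma-def2-SVP (with p functions on hydrogen) in a conductor-like polarizable continuum model of water. The standard state is my last switch. With harmonic modes I have a barrier that comes to 16.2 kcal/mol in free energy (harmonic, 1 M) above the reactant at its lowest located minimum at ωB97M-V/def2-TZVP//B3LYP-D3(BJ)/ma-def2-SVP (with p functions on hydrogen) in a conductor-like polarizable continuum model of water. With the Grimme treatment I have a barrier that comes to 16.7 kcal/mol in free energy (low modes after Grimme, 1 M) above the reactant at its lowest located minimum at ωB97M-V/def2-TZVP//B3LYP-D3(BJ)/ma-def2-SVP (with p functions on hydrogen) in a conductor-like polarizable continuum model of water.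

From where do I count? So far my zero has been the reactant at its lowest located minimum. The reactant end of the path is a starting point of its own. Here the calculation has a barrier that comes to 18.2 kcal/mol in electronic energy above the minimum at the reactant end of the path at ωB97M-V/def2-TZVP//B3LYP-D3(BJ)/ma-def2-SVP (with p functions on hydrogen) in a conductor-like polarizable continuum model of water.

Where does the step lead? The path ends with a -45.0 kcal/mol reaction energy in electronic energy between the minima at the two ends of the path at ωB97M-V/def2-TZVP//B3LYP-D3(BJ)/ma-def2-SVP (with p functions on hydrogen) in a conductor-like polarizable continuum model of water. I also note a -48.0 kcal/mol reaction energy in electronic energy between the minima at the two ends of the path at B3LYP-D3(BJ)/ma-def2-SVP (with p functions on hydrogen) in a conductor-like polarizable continuum model of water.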